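`N#CC[N:4]=[N+:5]=[N-:6].COC[CH:8]=[CH2:2]`

Two bonds have to form in this step, N4-C2 and N6-C8, and you can read them straight off the reaction: `N#CC[N:4]=[N+:5]=[N-:6].COC[CH:8]=[CH2:2]>>COC[C@@H:8]1[N:6]=[N:5][N:4](CC#N)[CH2:2]1`. What else has to change? Take the left-hand molecule: a chain of three nitrogens, N4, N5 and N6, with the cyanomethyl group on N4, a formal plus charge on N5 and a formal minus charge on N6. Now the other molecule: a carbon-carbon double bond, C2-C8, with a methylene end at C2, and at C8 one hydrogen and the methoxymethyl group.

Which nitrogen meets which carbon? As drawn, N4, the nitrogen that carries the cyanomethyl group, goes to the methylene end C2, and the terminal nitrogen N6 goes to C8, the carbon with the methoxymethyl group.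

Does anything break outright? No. Each atom keeps the neighbours it came with: N4 stays joined to N5, N5 to N6, and C2 to C8. In the drawing, N4-N5 drops to a single bond, and C2-C8 drops to a single bond. N5-N6 is drawn double on both sides of the arrow. The formal charges on N5 and N6 are gone in the product.

What do you get? A chain of three atoms and a pair of two atoms close up, so the product holds a five-membered ring of three nitrogens and two carbons. Walk round it: N4, N5, N6, C8, C2, and back to N4. N4 now has three single bonds, to N5, to C2 and to the cyanomethyl group. C8 carries the methoxymethyl group and is a stereocentre in the drawing.

All of this is a single step. At the saddle point the reacting atoms N4, N5, N6, C8 and C2 form a ring of five atoms. How high is that pass?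

Energies are electronic, at B3LYP-D3(BJ)/def2-SVP; the barrier is counted from the complex of the two partners; each number in a solvent rests on single points at the gas-phase geometries and is set against the gas phase; 0.5 kcal/mol or less counts as about the same. The calculation gives this cycloaddition a barrier of 16.6 kcal/mol in the gas phase. In acetonitrile the conductor-like model raises the barrier by 0.4 kcal/mol and SMD lowers it by 0.2 kcal/mol: both count as about the same as in the gas phase. In toluene the conductor-like model raises the barrier by 0.3 kcal/mol and SMD lowers it by 0.5 kcal/mol: both count as about the same as in the gas phase. Acetonitrile and toluene leave the barrier about where the other does, 0.1 kcal/mol apart, both in the conductor-like model. Charges are IAO charges. The labelled atoms are the three azide nitrogens N4, N5 and N6 and the two alkene carbons C2 and C8, and the bonds that change at them are N4-C2, N6-C8, N4-N5, N5-N6 and C2-C8. At the transition state the labelled atoms bear 0.26 e less charge, signs aside, than at the reactant end of the path. Take 100 steps computed alike whose labelled atoms bear over 0.10 e less charge, signs aside, at the transition state: acetonitrile in the conductor-like model lowers the barrier in 31 of them, leaves it about the same in 35 and raises it in 34; this step is among the 35 with about the same barrier; in SMD acetonitrile leaves this step's barrier about the same.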